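The bonds that have to be made in `FC(F)(F)[C:7]([CH:2]=[CH2:9])=[O:1].C[C:8]1=[CH:3]C1>>C[C@@:8]12C[C@@H:3]1[CH2:9][CH:2]=[C:7](C(F)(F)F)[O:1]2` are C9-C3 and O1-C8, and the bonds that give up their double-bond character are C7-O1, C9-C2 and C3-C8. As drawn, from left to right, this step is a hetero-Diels-Alder reaction of a heterodiene with an alkene. The heterodiene is `[CH2:9]=[CH:2][C:7](=[O:1])C(F)(F)F`, a vinyl ketone whose four-atom chain runs O1, C7, C2, C9. The alkene is `C[C:8]1=[CH:3]C1`, a cyclopropene: a three-membered ring of C3, C8 and a methylene group, with C3-C8 as its double bond.

The reacting atoms carry different groups. C7 is the carbonyl carbon and bears the trifluoromethyl group, directly beside O1. C2 carries one hydrogen, and C9 is an unsubstituted methylene end. On the alkene, C8 bears the methyl group and C3 carries one hydrogen, and both are bonded to the ring methylene group.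

The pairing of the ends is fixed by the drawn product, `C[C@@:8]12C[C@@H:3]1[CH2:9][CH:2]=[C:7](C(F)(F)F)[O:1]2`. C9, the methylene end of the heterodiene, forms its new bond to C3, the alkene carbon with the hydrogen. O1, the other end, forms its new bond to C8, the alkene carbon with the methyl group. These two links close a six-membered ring of O1, C7, C2, C9, C3 and C8. Inside the former heterodiene the double bonds shift: C7-O1 drops to a single bond, C9-C2 drops to a single bond, and C2-C7 rises to a double bond. The trifluoromethyl group stays on C7, which in the product is a ring carbon bonded to O1 and doubly bonded to C2. C3-C8 drops to a single bond and remains in the three-membered ring, which in the product shares that bond with the six-membered ring. C8 ends with four neighbours other than hydrogen: the methyl carbon, O1, C3 and the ring methylene carbon. C3 is bonded to C8, C9, the ring methylene carbon and its hydrogen. Both carbons are drawn as stereocentres in the product, and C9 is a methylene group between C2 and C3.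

Energies are electronic, at B3LYP-D3(BJ)/def2-SVP in the gas phase, counted from the complex of the two partners; how far a bond has come means the share made of its change in Wiberg bond order between the path's two ends. 7.2 kcal/mol up to the saddle point, -52.6 kcal/mol from end to end of the path. The saddle point in numbers: C9-C3 2.17 Å (bond order 0.35) and O1-C8 2.42 Å (bond order 0.14). 24%: so far, on the mean, the two forming bonds have come at the saddle point; over 153 steps of the class, computed alike, the median is 36%, and the middle eight tenths run from 28% to 42%: this step lies under the lower end of that span. Cut in two at their median reaction energy, -28.7 kcal/mol, these steps part so: the more downhill half has its saddle points at a median of 32%, the other half at 39%: in this class the bonds have come less far at the saddle points of the more downhill steps; this step is of the more downhill half. Beside two other classes computed alike, from the most downhill on, each with its median reaction energy and the median of how far the bonds have come at its saddle points: 108 steps of the kind a 1,5-electrocyclisation of an N-vinyl nitrile imine: -39.9 kcal/mol, 26%; this step's own class, 153 steps: -28.7 kcal/mol, 36%; 92 steps of the kind an uncatalysed transfer of two hydrogens from an alcohol to an imine: +4.0 kcal/mol, 51%. Of every 100 steps of this step's class 67 have the bond in C9-C3's place further along at the saddle point, 0 the one in O1-C8's place, and in 33 the two are level or no call can be made; in this step C9-C3 is the further along. Within 8 points of the median of this step's class: there lie eight of ten or more of its steps, and so much a next step of the class has to allow for; less far the more downhill that next step is. At the more reliable ωB97M-V/def2-TZVP the median reaction energy for the 1,5-electrocyclisation of an N-vinyl nitrile imine would be about -51 kcal/mol in place of -39.9 kcal/mol.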